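`C[C:4]1=[CH:3]C[CH:9]=[CH:2]1.C[CH:8]=[O:6]>>C[C:4]1=[CH:2][C@H:9]2C[C@@H:3]1[C@H:8](C)[O:6]2`

`C[C:4]1=[CH:3]C[CH:9]=[CH:2]1.FC(F)(F)[CH:8]=[O:6]>>C[C:4]1=[CH:2][C@@H:9]2C[C@H:3]1[C@@H:8](C(F)(F)F)[O:6]2`

Read from left to right, both reactions drawn here are of one class: each is a hetero-Diels-Alder reaction of a diene with a heterodienophile.

The single change between the two structures is the group on C8: a methyl group in the methyl member, a trifluoromethyl group in the trifluoromethyl member. Both members share one diene, a cyclopentadiene ring of five atoms with double bonds C3-C4 and C2-C9, a methyl group on C4, and a methylene carbon linking C3 to C9. The heterodienophile is an aldehyde with the carbonyl bond C8-O6: acetaldehyde in the methyl member, trifluoroacetaldehyde in the trifluoromethyl member. Two bonds form, C3-C8 and C9-O6, and no bond breaks. C3-C4, C2-C9 and C8-O6 each drop to a single bond, while C4-C2 rises to a double bond. The changed group sits directly on a reacting atom: C8 is one end of the new C3-C8 bond. Each product is a bicyclic ether with C3 and C9 as bridgeheads, joined by the methylene carbon, by the two-carbon bridge C4-C2 that carries the ring methyl group, and by the bridge of C8 and O6. In each product, C8 keeps its hydrogen and its group.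

A gap is called only where it is larger than 1.0 kcal/mol; the geometries come from the gas phase for both media; the barriers are told in electronic energy, all of them at B3LYP-D3(BJ)/def2-SVP; either member's barrier starts from the separated molecules. The members are compared by their exo transition states, and the endo ones are left out.

The methyl member's barrier stands at 17.9 kcal/mol and the trifluoromethyl member's at 5.6 kcal/mol in the gas phase, a gap of 12.3 kcal/mol with the trifluoromethyl member as the lower.

In a conductor-like polarizable continuum model of toluene the calculation gives 18.0 kcal/mol for the methyl member and 4.6 kcal/mol for the trifluoromethyl member; the gap is 13.4 kcal/mol, and the lower barrier is the trifluoromethyl member's.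

Between the gas phase and the conductor-like model of toluene the two barriers move by +0.1 kcal/mol (the methyl member) and -1.0 kcal/mol (the trifluoromethyl member); the gap between the two, counted as the trifluoromethyl member's barrier less the methyl member's, changes from -12.3 kcal/mol to -13.4 kcal/mol, by 1.1 kcal/mol.

Taking the counted pairs of the class together, 507 pairs of 515 reactions, a barrier's move has a median size of 0.5 kcal/mol, a gap's move one of 0.3 kcal/mol, and eight of ten gaps move by no more than 0.7 kcal/mol; 355 of the pairs have a gap that is called in the gas phase: in the conductor-like model of toluene the order is kept in 337 of these, turned round in none and too close to call in 18; this pair is one of those counted.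

When a further pair of the class is taken up, the gap in the gas phase carries over to the conductor-like model of toluene as it is, within 0.7 kcal/mol in eight cases of ten; against a gap's 0.3 kcal/mol, a barrier's own median move is 0.5 kcal/mol: more, but not twice as much; these numbers are on the change of medium alone, not on how true the continuum model is.

With 1.1 kcal/mol, the move of this pair's gap lies beyond the 0.7 kcal/mol that eight of ten keep; the order of the two holds, with the trifluoromethyl member the lower in the gas phase as in the conductor-like model of toluene.

How often such an estimate holds was counted on some computed cases of the class; for further cases it may hold less often.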